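The bonds to make and to break in `COC(=O)C[N+:4](=[CH2:1])[O-:6].CO[CH:2]=[CH2:7]>>COC(=O)C[N:4]1[CH2:1][C@@H:2](OC)[CH2:7][O:6]1` are where we start. Two bonds form, C1-C2 and O6-C7. No bond comes apart entirely as drawn: C1-N4 drops to a single bond, and C2-C7 drops to a single bond. The methoxy group stands on C2, and N4 carries the methylene that leads to the ester group. In the drawn product, N4, C1, C2, C7 and O6 are closed into a ring of five atoms. As drawn, from left to right, this step is a 1,3-dipolar cycloaddition of a nitrone to an alkene.

We have a saddle point for this step, an exo one, and there the reacting atoms form a ring of five atoms. That saddle point and the minima on both sides are optimised at B3LYP-D3(BJ)/def2-SVP, and every other level on our board is a single point on those structures. So what do we ask? How high is the barrier at each level, where does the product lie, and how far does each level stand from the level of the geometry?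

Let us fix the convention: here the level is B3LYP-D3(BJ)/def2-SVP in the gas phase, energies are told in electronic energy and a barrier is measured from the separated molecules, save where something else is named. Our starting entry is a 12.1 kcal/mol barrier above the separated molecules, in electronic energy at B3LYP-D3(BJ)/def2-SVP in the gas phase. Next on the board we write an 11.2 kcal/mol barrier above the separated molecules, in electronic energy at PBE0-D3(BJ)/def2-SVP//B3LYP-D3(BJ)/def2-SVP in the gas phase. Two levels remain, and they share a basis set. One of them gives an 18.2 kcal/mol barrier above the separated molecules, in electronic energy at M06-2X/def2-TZVP//B3LYP-D3(BJ)/def2-SVP in the gas phase. The other gives a 19.8 kcal/mol barrier above the separated molecules, in electronic energy at ωB97X-D/def2-TZVP//B3LYP-D3(BJ)/def2-SVP in the gas phase.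

Now the two ends of the step, with `COC(=O)CN1C[C@@H](OC)CO1` on the right. We begin this column with a -30.0 kcal/mol reaction energy between the separate, relaxed molecules of the two sides, in electronic energy at B3LYP-D3(BJ)/def2-SVP in the gas phase. Beneath it goes a -36.8 kcal/mol reaction energy between the separate, relaxed molecules of the two sides, in electronic energy at PBE0-D3(BJ)/def2-SVP//B3LYP-D3(BJ)/def2-SVP in the gas phase. Then we add a -31.7 kcal/mol reaction energy between the separate, relaxed molecules of the two sides, in electronic energy at M06-2X/def2-TZVP//B3LYP-D3(BJ)/def2-SVP in the gas phase. The column closes with a -29.3 kcal/mol reaction energy between the separate, relaxed molecules of the two sides, in electronic energy at ωB97X-D/def2-TZVP//B3LYP-D3(BJ)/def2-SVP in the gas phase.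

How far does each barrier stand from that of the geometry's level? We take the levels in the same sequence. For the level on the same basis set, set against B3LYP-D3(BJ)/def2-SVP, PBE0-D3(BJ)/def2-SVP//B3LYP-D3(BJ)/def2-SVP moves the barrier, counted from the separated molecules, by 0.9 kcal/mol: the two values count as about the same; both barriers are in electronic energy in the gas phase. Turning to the remaining pair, set against B3LYP-D3(BJ)/def2-SVP, M06-2X/def2-TZVP//B3LYP-D3(BJ)/def2-SVP raises the barrier, counted from the separated molecules, by 6.1 kcal/mol; both barriers are in electronic energy in the gas phase. Finally, set against B3LYP-D3(BJ)/def2-SVP, ωB97X-D/def2-TZVP//B3LYP-D3(BJ)/def2-SVP raises the barrier, counted from the separated molecules, by 7.7 kcal/mol; both barriers are in electronic energy in the gas phase.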